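Begin at the reactant end of the path, before any bond has started to change. The step as drawn, with labels on the reacting atoms, is `C/[C:1]([N:5]=[N+:3]=[N-:7])=[N:4]\c1ccc(-c2c(F)c(F)c(F)c(F)c2F)cc1>>C[c:1]1[n:5][n:3][n:7][n:4]1-c1ccc(-c2c(F)c(F)c(F)c(F)c2F)cc1`. The step drawn here, read from left to right, is an azide-tetrazole ring closure.

What do you have on the left? The reactant is `C/[C:1]([N:5]=[N+:3]=[N-:7])=[N:4]\c1ccc(-c2c(F)c(F)c(F)c(F)c2F)cc1`, so let us walk through it atom by atom. C1 carries a methyl group, has a double bond to N4 and has a single bond to N5. Now what is N5? It is the inner nitrogen of the azide group, a chain of three nitrogens running N5, N3, N7. N3, in the middle, bears the formal positive charge, and N7, at the end of the chain, bears the formal negative charge. Neither N3 nor N7 carries any other group.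

And N4? It is the imine nitrogen, and besides its double bond to C1 it carries a benzene ring. That ring holds a pentafluorophenyl group in the para position to N4, and all five outer ring positions of this group bear fluorine. So you have a methyl group on C1, a substituted benzene ring on N4, and an azide chain ending in N7.

Now turn to the right-hand side. The product `C[c:1]1[n:5][n:3][n:7][n:4]1-c1ccc(-c2c(F)c(F)c(F)c(F)c2F)cc1` holds a five-membered ring of one carbon and four nitrogens, and it is drawn with no formal charges. Which bonds must change to get there? N7 and N4 are unconnected in the reactant, and N4-N7 forms: this is the one new bond of the step, and it closes the ring. N4-C1 drops to a single bond. C1-N5 gains double-bond character, and N5-N3 drops to a single bond.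

Does any bond break outright? None does: every atom keeps the neighbours it started with, and N3 and N7 stay bonded to each other. The methyl group stays on C1, and the benzene ring, with its pentafluorophenyl group, stays on N4.

A bond's progress is the share made of its change in Wiberg bond order from end to end of the path; the energies, electronic, in the gas phase, at B3LYP-D3(BJ)/def2-SVP, count from the minimum at the reactant end of the path. The step has a barrier of 14.5 kcal/mol and a reaction energy of -10.8 kcal/mol. The saddle point has N4-N7 at 2.15 Å (bond order 0.33). At the saddle point the forming bond has come 25% of its way; its class, 382 steps computed alike, has a median of 36%, with eight of ten from 23% to 39%: this step lies inside that span. These steps split at their median reaction energy, +0.9 kcal/mol: the half with the lower reaction energies has its saddle points at a median of 25%, the other half at 38%: in this class the bonds have come less far at the saddle points of the steps with the lower reaction energies; this step is of the half with the lower reaction energies. Taken class by class, 87 classes computed alike: the classes' saddle points lie at a median of 27% in the third with the most downhill median reaction energies (-107.9 kcal/mol to -31.5 kcal/mol), 39% in the middle third, 51% in the third at the uphill end (-9.5 kcal/mol to +39.7 kcal/mol); this step's class, at +0.9 kcal/mol, belongs to the last third; for related steps textbooks know this direction, the more downhill the earlier the saddle point, as the Hammond postulate. On a next step of this step's class allow for 13 points to either side of the class's median: eight of ten or more of its steps lie within that; less far the lower that next step's reaction energy. At the more reliable ωB97M-V/def2-TZVP the median reaction energy for this step's class would be about -5 kcal/mol in place of +0.9 kcal/mol, so over half of the steps counted for it are downhill, not uphill.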